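`Cl[C:9]([CH:7]=[CH2:2])=[CH2:3].O=C/[CH:1]=[CH:8]/C(F)(F)F`

Structures first. The diene is `[CH2:2]=[CH:7][C:9](=[CH2:3])Cl`: its two ends are C2 and C3, and the chlorine stands on C9. The partner is an alkene with two reacting carbons, C1 and C8. C1 carries the aldehyde group. C8 carries the group I am changing. In `O=C/[CH:1]=[CH:8]/C(F)(F)F` that group is trifluoromethyl. In `O=C/[CH:1]=[CH:8]/c1ccco1` it is 2-furyl. Nothing else differs. Two bonds must form, C2-C1 and C3-C8, and they close a six-membered ring. The change sits directly on an atom that gains a bond. That is my starting point.

What would one expect from these structures alone? The forecaster reasoned that the trifluoromethyl group would pull density out of the double bond and add to the pull of the aldehyde. The forecaster reasoned that the 2-furyl group would feed density into the same bond and partly cancel the aldehyde. The forecaster expected part of the 2-furyl conjugation to be lost at the transition state. The forecaster concluded that the trifluoromethyl member would have the lower barrier, and it guessed a definite size for the gap.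

Unless something else is named, an energy here is an electronic energy at ωB97M-V/def2-TZVP on geometries from B3LYP-D3(BJ)/def2-SVP in the gas phase, and a barrier is counted from the separated molecules. The blind forecast that the trifluoromethyl member would have the lower barrier holds: the barrier in electronic energy above the separated molecules at ωB97M-V/def2-TZVP//B3LYP-D3(BJ)/def2-SVP in the gas phase for the 2-furyl member, 18.4 kcal/mol, is higher than that for the trifluoromethyl member, 14.7 kcal/mol. On the size of the gap, the blind forecast of 3.0 kcal/mol for the gap by which the trifluoromethyl member would lie below the other, both barriers taken in electronic energy above the separated molecules at ωB97M-V/def2-TZVP//B3LYP-D3(BJ)/def2-SVP in the gas phase, came out 0.7 kcal/mol too small, which counts as a hit. Going from trifluoromethyl to 2-furyl at C8, the barrier in electronic energy above the separated molecules at ωB97M-V/def2-TZVP//B3LYP-D3(BJ)/def2-SVP in the gas phase of the 2-furyl member lies 3.7 kcal/mol above that of the trifluoromethyl member.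

I have the energy. Now I move to the transition states and take the bonds one at a time. The bond orders are of Wiberg's kind, in the IAO basis and the charges are IAO charges, at B3LYP-D3(BJ)/def2-SVP. The group stands on C8. I take C3-C8 next. C3-C8 at the transition state of the 2-furyl member, 2.13 Å, is longer than that bond at the transition state of the trifluoromethyl member, 2.09 Å. Now the other new bond, C2-C1. C2-C1 at the transition state of the trifluoromethyl member, 2.56 Å, is longer than that bond at the transition state of the 2-furyl member, 2.32 Å.

I look inside each member. C3-C8 is further along than C2-C1 at the transition state of the trifluoromethyl member. C3-C8 at the transition state of the 2-furyl member, 2.13 Å, is shorter than C2-C1, 2.32 Å. How far has each step come at this point? The transition state is early in both members.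

Next I check the charge on the carbon that carries the group. The charge on C8 at the transition state of the 2-furyl member, -0.10 e, is more positive than that at the transition state of the trifluoromethyl member, -0.15 e. And the other reacting carbons? The two members are about the same in the charge on C2, the charge on C3 and the charge on C1, all at the transition state.

Where does each step end? The reaction energy in electronic energy between the separate, relaxed molecules of the two sides at ωB97M-V/def2-TZVP//B3LYP-D3(BJ)/def2-SVP in the gas phase for the 2-furyl member, -41.9 kcal/mol, is higher than that for the trifluoromethyl member, -50.6 kcal/mol.

Does the C2-C1 distance at the transition state go along with the barrier here?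

In this pair the lower barrier in electronic energy above the separated molecules at ωB97M-V/def2-TZVP//B3LYP-D3(BJ)/def2-SVP in the gas phase goes with the longer C2-C1 distance at the transition state.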